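`CC(C)[C:6](=[O:8])[CH2:5][B:4]1OCCCO1`

Student: How high is the barrier of this step, and which of the quoted numbers counts as the barrier?

Tutor: Let us begin with what the drawing shows. C6 is a carbonyl carbon that carries an isopropyl group and a double bond to O8; its other neighbour is the methylene carbon C5, and C5 bears the boron atom B4, which sits in a ring with two oxygen atoms. Here is the step: `CC(C)[C:6](=[O:8])[CH2:5][B:4]1OCCCO1>>CC(C)[C:6]([O:8][B:4]1OCCCO1)=[CH2:5]`. On the right, B4 is bonded to O8, and C5 and C6 share a double bond. The step drawn here, read from left to right, is a 1,3-shift of boron from carbon to oxygen in an alpha-boryl ketone. So B4-O8 forms and B4-C5 breaks, while C5-C6 rises to a double bond and C6-O8 drops to a single bond.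

From these structures, the forecaster reasoned that the lone pairs on O8 would engage the empty p orbital of B4. The forecaster argued that the two ring oxygens on boron would weaken its Lewis acidity and so raise the barrier. The forecaster judged that the boron-oxygen bond would be far stronger than the boron-carbon bond. It reasoned that this gain should outweigh the loss of the stronger carbonyl pi bond. It concluded that the oxygen-bound isomer should lie clearly downhill.

Now we must fix what is being counted. The setting, unless another is named: electronic energy, ωB97M-V/def2-TZVP//B3LYP-D3(BJ)/def2-SVP, the gas phase, with a barrier measured from the reactant at its lowest located minimum. For the saddle point, the calculation gives a barrier that comes to 26.8 kcal/mol in electronic energy above the reactant at its lowest located minimum at ωB97M-V/def2-TZVP//B3LYP-D3(BJ)/def2-SVP in the gas phase. The blind forecast of 26.0 kcal/mol for the barrier in electronic energy above the reactant at its lowest located minimum at ωB97M-V/def2-TZVP//B3LYP-D3(BJ)/def2-SVP in the gas phase was 0.8 kcal/mol too low, which counts as a hit.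

That bare electronic figure is the first rung of a ladder of energies. Zero-point energy is the vibrational energy that a molecule keeps even at absolute zero. With that term included, the step shows a barrier that comes to 25.3 kcal/mol in electronic energy with zero-point energy above the reactant at its lowest located minimum at ωB97M-V/def2-TZVP//B3LYP-D3(BJ)/def2-SVP in the gas phase. The next rung has a barrier that comes to 24.9 kcal/mol in enthalpy above the reactant at its lowest located minimum at ωB97M-V/def2-TZVP//B3LYP-D3(BJ)/def2-SVP in the gas phase. Then comes a barrier that comes to 26.2 kcal/mol in free energy (harmonic, 1 atm) above the reactant at its lowest located minimum at ωB97M-V/def2-TZVP//B3LYP-D3(BJ)/def2-SVP in the gas phase. A different treatment of the low modes yields a barrier that comes to 25.9 kcal/mol in free energy (low modes after Grimme, 1 atm) above the reactant at its lowest located minimum at ωB97M-V/def2-TZVP//B3LYP-D3(BJ)/def2-SVP in the gas phase. A switch of standard state brings a barrier that comes to 26.2 kcal/mol in free energy (harmonic, 1 M) above the reactant at its lowest located minimum at ωB97M-V/def2-TZVP//B3LYP-D3(BJ)/def2-SVP in the gas phase and a barrier that comes to 25.9 kcal/mol in free energy (low modes after Grimme, 1 M) above the reactant at its lowest located minimum at ωB97M-V/def2-TZVP//B3LYP-D3(BJ)/def2-SVP in the gas phase.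

Next, keep the structures and change the method: one set of structures, the saddle point and the minima on both sides as optimised at B3LYP-D3(BJ)/def2-SVP, gives a barrier in electronic energy above the reactant at its lowest located minimum in the gas phase of 28.3 kcal/mol at B3LYP-D3(BJ)/def2-SVP, 26.0 kcal/mol at M06-2X/def2-TZVP, 26.9 kcal/mol at PBE0-D3(BJ)/def2-TZVP, 27.5 kcal/mol at ωB97X-D/def2-SVP and 26.8 kcal/mol at ωB97M-V/def2-TZVP. Take the shifts one by one. With B3LYP-D3(BJ)/def2-SVP as the reference, M06-2X/def2-TZVP//B3LYP-D3(BJ)/def2-SVP gives a barrier, counted from the reactant at its lowest located minimum, that is 2.3 kcal/mol lower, in electronic energy in the gas phase. Likewise, with B3LYP-D3(BJ)/def2-SVP as the reference, PBE0-D3(BJ)/def2-TZVP//B3LYP-D3(BJ)/def2-SVP gives a barrier, counted from the reactant at its lowest located minimum, that is 1.4 kcal/mol lower, in electronic energy in the gas phase. Then, with B3LYP-D3(BJ)/def2-SVP as the reference, ωB97X-D/def2-SVP//B3LYP-D3(BJ)/def2-SVP moves the barrier, counted from the reactant at its lowest located minimum, by no more than 0.8 kcal/mol, in electronic energy in the gas phase: the two values count as about the same.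

Finally, look at where the step leads. The path ends with a -10.5 kcal/mol reaction energy in electronic energy between the minima at the two ends of the path at ωB97M-V/def2-TZVP//B3LYP-D3(BJ)/def2-SVP in the gas phase. The calculation also reports a -11.3 kcal/mol reaction energy in electronic energy between the minima at the two ends of the path at B3LYP-D3(BJ)/def2-SVP in the gas phase. The two species show a -9.3 kcal/mol reaction energy in electronic energy between the reactant and the product, each at its lowest located minimum at ωB97M-V/def2-TZVP//B3LYP-D3(BJ)/def2-SVP in the gas phase. The blind forecast of -12.0 kcal/mol for the reaction energy in electronic energy between the reactant and the product, each at its lowest located minimum at ωB97M-V/def2-TZVP//B3LYP-D3(BJ)/def2-SVP in the gas phase was 2.7 kcal/mol too low.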